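Start with what hangs on the reacting atoms in `COC(=O)C[C:1](=[CH2:9])[CH2:4][O:7][C:5](OC)=[S:8]>>COC(=O)C[C:1]([CH2:9][S:8][C:5](OC)=[O:7])=[CH2:4]`. C4 is a methylene carrying O7, and O7 leads to C5, which holds a methoxy group and the sulfur S8. C1 sits next door and carries the side chain that ends in the methyl ester group. C9 is a bare methylene end, double-bonded to C1. Reading the two sides of the drawing, S8-C9 forms and O7-C4 breaks. C5-O7 rises to a double bond, C4-C1 rises to a double bond, S8-C5 drops to a single bond and C1-C9 drops to a single bond.

The step drawn here, read from left to right, is a concerted [3,3] rearrangement of an O-allylic thiono compound to the S-allylic thiolo compound.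

As a bench chemist, I want to see the structures behind any barrier. The saddle point and the minima on both sides were optimised at B3LYP-D3(BJ)/def2-SVP in gas phase, and every other level is a single point on those structures. At the saddle point the reacting atoms form a ring of six atoms, in a chair. How high is the barrier at the geometry's own level? What does each other level give? And what comes out for the reaction energy?

Barriers are counted from the reactant at its lowest located minimum; unless something else is named they are given in electronic energy, in the gas phase, at B3LYP-D3(BJ)/def2-SVP. The geometry's own level comes first, with a barrier of 27.0 kcal/mol at B3LYP-D3(BJ)/def2-SVP in the gas phase, in electronic energy, above the reactant at its lowest located minimum. Switching the dispersion term off leaves a barrier of 28.5 kcal/mol at B3LYP/def2-SVP//B3LYP-D3(BJ)/def2-SVP in the gas phase, in electronic energy, above the reactant at its lowest located minimum. Changing the basis set brings a barrier of 25.2 kcal/mol at B3LYP-D3(BJ)/def2-TZVP//B3LYP-D3(BJ)/def2-SVP in the gas phase, in electronic energy, above the reactant at its lowest located minimum. The next single point gives a barrier of 34.6 kcal/mol at M06-2X/6-31G(d)//B3LYP-D3(BJ)/def2-SVP in the gas phase, in electronic energy, above the reactant at its lowest located minimum. Then comes a barrier of 32.3 kcal/mol at ωB97X-D/def2-TZVP//B3LYP-D3(BJ)/def2-SVP in the gas phase, in electronic energy, above the reactant at its lowest located minimum. The final one in the series gives a barrier of 32.4 kcal/mol at ωB97M-V/def2-TZVP//B3LYP-D3(BJ)/def2-SVP in the gas phase, in electronic energy, above the reactant at its lowest located minimum.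

Now the reaction energies, in the same sequence. The calculation starts with a reaction energy of -15.1 kcal/mol at B3LYP-D3(BJ)/def2-SVP in the gas phase, in electronic energy, between the reactant and the product, each at its lowest located minimum, and next to it stands a reaction energy of -13.7 kcal/mol at B3LYP/def2-SVP//B3LYP-D3(BJ)/def2-SVP in the gas phase, in electronic energy, between the reactant and the product, each at its lowest located minimum. The third entry is a reaction energy of -17.4 kcal/mol at B3LYP-D3(BJ)/def2-TZVP//B3LYP-D3(BJ)/def2-SVP in the gas phase, in electronic energy, between the reactant and the product, each at its lowest located minimum, and the fourth is a reaction energy of -13.2 kcal/mol at M06-2X/6-31G(d)//B3LYP-D3(BJ)/def2-SVP in the gas phase, in electronic energy, between the reactant and the product, each at its lowest located minimum. The series closes with a reaction energy of -16.8 kcal/mol at ωB97X-D/def2-TZVP//B3LYP-D3(BJ)/def2-SVP in the gas phase, in electronic energy, between the reactant and the product, each at its lowest located minimum, and with a reaction energy of -16.5 kcal/mol at ωB97M-V/def2-TZVP//B3LYP-D3(BJ)/def2-SVP in the gas phase, in electronic energy, between the reactant and the product, each at its lowest located minimum.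

That leaves the shifts in the barrier, taken against the geometry's own level. At B3LYP-D3(BJ)/def2-SVP, in electronic energy, the D3(BJ) dispersion term lowers the barrier, counted from the reactant at its lowest located minimum, by 1.5 kcal/mol. For the basis set, going from B3LYP-D3(BJ)/def2-SVP to B3LYP-D3(BJ)/def2-TZVP//B3LYP-D3(BJ)/def2-SVP, in electronic energy in the gas phase, lowers the barrier, counted from the reactant at its lowest located minimum, by 1.8 kcal/mol. Next, going from B3LYP-D3(BJ)/def2-SVP to M06-2X/6-31G(d)//B3LYP-D3(BJ)/def2-SVP, in electronic energy in the gas phase, raises the barrier, counted from the reactant at its lowest located minimum, by 7.6 kcal/mol. Then, going from B3LYP-D3(BJ)/def2-SVP to ωB97X-D/def2-TZVP//B3LYP-D3(BJ)/def2-SVP, in electronic energy in the gas phase, raises the barrier, counted from the reactant at its lowest located minimum, by 5.3 kcal/mol. Finally, going from B3LYP-D3(BJ)/def2-SVP to ωB97M-V/def2-TZVP//B3LYP-D3(BJ)/def2-SVP, in electronic energy in the gas phase, raises the barrier, counted from the reactant at its lowest located minimum, by 5.4 kcal/mol.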